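Let me start from the drawing: `[CH2:8]=[NH+:2][CH2-:1].FC(F)(F)OC[C:4]#[CH:5]>>FC(F)(F)OC[C:4]1=[CH:5][CH2:8][NH:2][CH2:1]1`. The forecaster thought first of the three-atom unit with its two carbon ends. It reasoned that this unit would be a very reactive dipole with high-lying orbitals. It reasoned too that the alkyne orbitals would lie close to them.

The step drawn here, read from left to right, is a 1,3-dipolar cycloaddition of an azomethine ylide to an alkyne. Partner A is `[CH2:8]=[NH+:2][CH2-:1]`, which bears C1, N2 and C8, and partner B is `[CH:5]#[C:4]COC(F)(F)F`, which bears C4 and C5.

I read the structures now and commit to each point. N2 carries one hydrogen and the formal plus charge. C1 is a methylene end with the formal minus charge. C8 is a methylene end drawn double to N2. C5 carries one hydrogen and is the terminal carbon of the triple bond. C4 carries the arm, a methylene group tied to the oxygen of the trifluoromethoxy group. Two bonds form: C8-C5 and C1-C4. The product ring holds five atoms: C1, N2, C8, C5 and C4. The arm stays outside that ring, on C4. C5-C4 is drawn double in the product, and C8-N2 is drawn single there. That settles the drawing.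

Back to the forecaster. With so reactive a dipole the barrier should be low. The forecaster reasoned that two pi bonds would be traded for two sigma bonds. It concluded that the addition should be strongly exothermic. It concluded as well that a low barrier and so much energy released should place the transition state early. Both forming bonds would still be long at that point. Any difference between them would have to come from the alkyne. The forecaster argued that the arm on C4 would pull density from the triple bond. It reasoned that C5 should become the more electrophilic end. C8 should then advance further toward C5 than C1 toward C4. The forecaster expected C8-C5 to be noticeably shorter than C1-C4. The forecaster guessed one figure for the barrier and one for each of the two lengths.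

Now I go to the saddle point itself. The calculation finds a single imaginary frequency of 210i cm-1. The path runs in one stage. How is the motion shared between the two new bonds? C8-C5 makes up 60% of the stretching of the two forming bonds in the imaginary mode, and C1-C4 makes up 40% of the stretching of the two forming bonds in the imaginary mode.

Next, the distances. The optimised structure has C8-C5 measuring 2.53 Å at the transition state. The forecast of 2.25 Å for C8-C5 proved 0.28 Å too short. The other new bond shows C1-C4 measuring 2.61 Å. The forecast of 2.40 Å for C1-C4 proved 0.21 Å too short. For scale, I go to the product end of the path. The closed ring has C8-C5 measuring 1.50 Å at the product end of the path and C1-C4 measuring 1.51 Å.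

How much energy is at stake, and how high is the pass? Unless the sentence names something else, read every energy as electronic energy at ωB97M-V/def2-TZVP on geometries from B3LYP-D3(BJ)/def2-SVP in the gas phase and every barrier as measured from the separated molecules. For the whole step I note a -91.3 kcal/mol reaction energy at ωB97M-V/def2-TZVP//B3LYP-D3(BJ)/def2-SVP in the gas phase, in electronic energy, between the separate, relaxed molecules of the two sides. From the complex, the climb comes out as a barrier of 2.0 kcal/mol at ωB97M-V/def2-TZVP//B3LYP-D3(BJ)/def2-SVP in the gas phase, in electronic energy, above the complex of the two partners. From the separated molecules, the figure is a barrier of -2.5 kcal/mol at ωB97M-V/def2-TZVP//B3LYP-D3(BJ)/def2-SVP in the gas phase, in electronic energy, above the separated molecules. The blind forecast of 7.0 kcal/mol for the barrier in electronic energy above the separated molecules at ωB97M-V/def2-TZVP//B3LYP-D3(BJ)/def2-SVP in the gas phase proved 9.5 kcal/mol too high. The minus sign means that the saddle point lies below the separated molecules, which first bind to a complex 4.5 kcal/mol below them.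

One question remains, and it needs a scale for bonds. The charges are IAO charges and the bond orders are of Wiberg's kind, in the IAO basis, at B3LYP-D3(BJ)/def2-SVP. The two new bonds stand at a C8-C5 bond order of 0.19 at the transition state and a C1-C4 bond order of 0.16. The old bonds of the partners show a C8-N2 bond order of 1.38, a C5-C4 bond order of 2.67 and an N2-C1 bond order of 1.36. Now I put the new bonds on that scale. C8-C5 has made 15% of its change in bond order, and C1-C4 has made 12% of its change in bond order. On average the two forming bonds stand at 14% of their change in bond order. At the transition state, C8-C5 and C1-C4 are about equally far along. Where, then, does the saddle point lie on the path? The blind forecast that the transition state would be early holds: the transition state is early.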